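Note to self, straight off the drawing of `COC(=O)C[C:9]1=[C:1](c2ccccc2)[O:4][C:6](=[O:10])[C:2]1=[O:7]>>COC(=O)C[C:9]([C:1](c1ccccc1)=[O:4])=[C:2]=[O:7].[C-:6]#[O+:10]`: a phenyl group sits on C1, and C9 carries a methylene arm ending in a methyl ester. As drawn, from left to right, this step is a loss of carbon monoxide from a furan-2,3-dione to an alpha-oxoketene. The reactant is a five-membered ring with one oxygen among its atoms and two carbonyl groups on neighbouring ring carbons. Its ring order is C9, C1, O4, C6, C2, with a double bond between C9 and C1, O10 as the carbonyl oxygen on C6 and O7 as the one on C2. Two bonds break, O4-C6 and C6-C2, and those are both of C6's ring bonds. That opens the ring and frees C6 with O10 as its sole partner, which is the carbon monoxide on the product side; C6-O10 rises to a triple bond. The other product is an open chain carrying a ketone and a ketene. O4-C1 rises to a double bond, and O4 is now the ketone oxygen on C1, with phenyl as that carbon's aryl group. C9-C1 drops to a single bond. C2-C9 rises to a double bond, which gives C2 double bonds to C9 and O7: the ketene unit. C9, the ketene's other carbon, bears the ketone carbon C1 and the methylene arm. No bond in either product joins two atoms that were unbonded in the reactant. Only the level of the energy changes: the geometries are those of B3LYP-D3(BJ)/def2-SVP; the comparison is of electronic energies in the gas phase; a reaction energy is the difference between the separate, relaxed molecules of the two sides. For this step the calculation gives a reaction energy of 20.7 kcal/mol at B3LYP/def2-SVP and of 24.4 kcal/mol at B3LYP-D3(BJ)/def2-SVP; the shift is +3.7 kcal/mol. For this class (350 counted steps), shifts run from +2.6 kcal/mol to +3.2 kcal/mol in eight cases of ten, with a median of +3.0 kcal/mol; among those counted, this step lies over that span. With a further step of this class in hand, the class's rule gives its reaction energy at B3LYP-D3(BJ)/def2-SVP as the one at B3LYP/def2-SVP plus 3.0 kcal/mol, allowing 0.4 kcal/mol (how far the span above reaches from its median); what the margin covers is the shift's spread among the counted steps, not the error of either level. Worked on this step, 20.7 kcal/mol plus 3.0 kcal/mol makes 23.7 kcal/mol; at B3LYP-D3(BJ)/def2-SVP the calculation gives 24.4 kcal/mol; 0.7 kcal/mol apart, outside the margin. B3LYP-D3(BJ)/def2-SVP puts this step's reaction energy too high: on the same geometries ωB97M-V/def2-TZVP gives +15.4 kcal/mol.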